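The question is which bonds change in `COC(OC)/C(C)=[C:8]1/[CH2:9][C:3](=O)[O:6]1>>COC(OC)C(C)=[C:8]=[CH2:9].O=[C:3]=[O:6]` and what barrier the calculation gives for that step.

The step drawn here, read from left to right, is a loss of carbon dioxide from a 4-alkylidene beta-lactone to an allene.

C8 carries a double bond outside the ring to a carbon that bears a methyl group and a dimethoxymethyl group. C9 is a methylene group, bonded to C8 and to C3. C3 is the carbonyl carbon of the lactone; it holds the carbonyl oxygen and the ring oxygen O6, which is also bonded to C8. C8 and C3 bear no hydrogen. These four atoms, C8, C9, C3 and O6, make up a four-membered ring. In this step C9-C3 breaks and O6-C8 breaks. C9-C8 rises to a double bond. In the allene `[CH2:9]=[C:8]=C(C)C(OC)OC`, C8 is the central carbon, with a double bond on each side, and C9 is the methylene end. C3-O6 rises to a double bond as well. C3, with O6 and the former carbonyl oxygen as its only partners, is the carbon of `O=C=O`.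

All barriers rest on electronic energies from B3LYP-D3(BJ)/def2-SVP; each barrier stands above the reactant at its lowest located minimum; a solvent model enters by single points alone, on the geometries optimised in the gas phase. In the gas phase this step's barrier is 47.2 kcal/mol; in a conductor-like polarizable continuum model of acetonitrile it is 44.2 kcal/mol, and the shift is -3.0 kcal/mol. Across the 60 steps counted in this class, eight of ten shifts lie from -3.6 kcal/mol to -0.5 kcal/mol, around a median of -2.1 kcal/mol; this step, itself counted, lies within that span. Should a further step of the class come up, the estimate of the barrier in the conductor-like model of acetonitrile is the value in the gas phase less 2.1 kcal/mol; the margin that goes with the estimate is 1.6 kcal/mol (so far does the span reach from its median); such a margin leaves the continuum model's own error aside; more than half of the median shift is margin here (1.6 kcal/mol of 2.1 kcal/mol): the direction carries to a further step, the size much less so. With this step's own numbers the rule reads 47.2 kcal/mol less 2.1 kcal/mol, or 45.1 kcal/mol; the barrier computed in the conductor-like model of acetonitrile is 44.2 kcal/mol, and that leaves 0.9 kcal/mol, inside the margin; without the 2.1 kcal/mol of the rule the gap is 3.0 kcal/mol.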